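The question is how high the barrier of the step `Fc1cccc([C:2]#[N+:6][O-:1])c1.CS[C:5]#[C:9]C>>CS[c:5]1[c:2](-c2cccc(F)c2)[n:6][o:1][c:9]1C` stands at each of several levels of theory, all on one set of optimised structures.

The ring of atoms in which the bonds change has five members at the saddle point: C2, N6 and O1 come from `[O-:1][N+:6]#[C:2]c1cccc(F)c1`, and C5 and C9 come from `C[C:9]#[C:5]SC`. In the first reactant, C2 carries the fluorophenyl ring, N6 bears a formal positive charge and O1 a formal negative charge. In the second, C5 carries the methylthio group and C9 the methyl group, and a triple bond joins these two carbons. The drawn product shows two new bonds, C2-C5 and O1-C9, and these close a five-membered ring of C2, N6, O1, C9 and C5.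

The step drawn here, read from left to right, is a 1,3-dipolar cycloaddition of a nitrile oxide to an alkyne.

The saddle point and the minima on both sides were optimised at B3LYP-D3(BJ)/def2-SVP, and every other level here is a single point on those structures. How high is the barrier at each level? What reaction energy goes with each? How far does each barrier lie from the one at the geometry's own level?

The setting, unless another is named: electronic energy, B3LYP-D3(BJ)/def2-SVP, the gas phase, with a barrier measured from the separated molecules.

The geometry's own level gives the step a barrier that comes to 10.5 kcal/mol in electronic energy above the separated molecules at B3LYP-D3(BJ)/def2-SVP in the gas phase. Two levels come next whose names carry no dispersion term, the first on the basis set of the optimisation and the second on another. The first of these assigns the step a barrier that comes to 18.7 kcal/mol in electronic energy above the separated molecules at B3LYP/def2-SVP//B3LYP-D3(BJ)/def2-SVP in the gas phase. The second assigns it a barrier that comes to 17.0 kcal/mol in electronic energy above the separated molecules at B3LYP/6-31G(d)//B3LYP-D3(BJ)/def2-SVP in the gas phase. Two other functionals complete the set, both on the basis set of the optimisation. With the first of them, the calculation arrives at a barrier that comes to 11.1 kcal/mol in electronic energy above the separated molecules at PBE0-D3(BJ)/def2-SVP//B3LYP-D3(BJ)/def2-SVP in the gas phase. The last level of the set gives a barrier that comes to 14.9 kcal/mol in electronic energy above the separated molecules at ωB97X-D/def2-SVP//B3LYP-D3(BJ)/def2-SVP in the gas phase.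

Now the whole step, from the two reactants to `CSc1c(-c2cccc(F)c2)noc1C`. At the geometry's own level it comes with a -81.8 kcal/mol reaction energy in electronic energy between the separate, relaxed molecules of the two sides at B3LYP-D3(BJ)/def2-SVP in the gas phase. The next two levels give a -72.3 kcal/mol reaction energy in electronic energy between the separate, relaxed molecules of the two sides at B3LYP/def2-SVP//B3LYP-D3(BJ)/def2-SVP in the gas phase and a -75.4 kcal/mol reaction energy in electronic energy between the separate, relaxed molecules of the two sides at B3LYP/6-31G(d)//B3LYP-D3(BJ)/def2-SVP in the gas phase. The remaining two give a -89.2 kcal/mol reaction energy in electronic energy between the separate, relaxed molecules of the two sides at PBE0-D3(BJ)/def2-SVP//B3LYP-D3(BJ)/def2-SVP in the gas phase and a -87.7 kcal/mol reaction energy in electronic energy between the separate, relaxed molecules of the two sides at ωB97X-D/def2-SVP//B3LYP-D3(BJ)/def2-SVP in the gas phase.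

That leaves the shifts of the barrier, taken in the same order of levels. For the first single point, from B3LYP-D3(BJ)/def2-SVP to B3LYP/def2-SVP//B3LYP-D3(BJ)/def2-SVP the barrier, counted from the separated molecules, rises by 8.2 kcal/mol; both barriers are in electronic energy in the gas phase. With the other basis set, from B3LYP-D3(BJ)/def2-SVP to B3LYP/6-31G(d)//B3LYP-D3(BJ)/def2-SVP the barrier, counted from the separated molecules, rises by 6.5 kcal/mol (this shift includes the effect of dropping the dispersion correction); both barriers are in electronic energy in the gas phase. For the next level, from B3LYP-D3(BJ)/def2-SVP to PBE0-D3(BJ)/def2-SVP//B3LYP-D3(BJ)/def2-SVP the barrier, counted from the separated molecules, moves by 0.6 kcal/mol: the two values count as about the same; both barriers are in electronic energy in the gas phase. Last in the order, from B3LYP-D3(BJ)/def2-SVP to ωB97X-D/def2-SVP//B3LYP-D3(BJ)/def2-SVP the barrier, counted from the separated molecules, rises by 4.4 kcal/mol; both barriers are in electronic energy in the gas phase.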